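Question: how does the ring closure of `[H]/N=C(\C)C(=C)/C=C\N=C` to `C=N[C@H]1[CH-]C(=C)C(C)=[NH+]1` run along its path, where does its transition state lie, and how high is the barrier?

Start with the structures as drawn, given with labels as `[H]/[N:7]=[C:4](\C)[C:3](=[CH2:8])/[CH:6]=[CH:9]\N=C>>C=N[C@@H:9]1[NH+:7]=[C:4](C)[C:3](=[CH2:8])[CH-:6]1`. N7 is an imine nitrogen that carries one hydrogen and is doubly bonded to C4. C4 bears a methyl group and is joined to C3. C3 carries the exocyclic methylene C8 and is joined to C6. C6 is doubly bonded to C9, and C9 bears a second nitrogen, which itself ends in a methylene group. The reactant is an open, neutral chain. In the product C9-N7 forms, and this new bond makes a ring of five atoms. C9-C6 drops to a single bond. The drawn product puts a formal positive charge on N7 and a formal negative charge on C6.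

What would one expect from these drawings alone? The forecaster reasoned that ring closure should cost the open chain its conjugation. It thought that the imine nitrogen would be a weak nucleophile and that the attacked carbon would be a poor partner for it. The forecaster argued that separating charge with nothing around the molecule to stabilise it should add a further penalty, and it reasoned that spreading the negative charge toward the exocyclic methylene would relieve this only in part. From these costs the forecaster expected a high barrier. The forecaster assumed that the product would lie high above the reactant, so it expected a late transition state. The forecaster thought that a path with only one new bond and no intermediate should run in one stage.

Now the calculation, followed from the reactant end. Two conventions come first: barriers are counted from the minimum at the reactant end of the path; unless something else is named they are given in electronic energy, in the gas phase, at B3LYP-D3(BJ)/def2-SVP. Also, by bond order is meant the Wiberg bond order in the IAO basis, by charge the IAO charge.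

The thing to look at throughout is the distance between N7 and C9. At the start, 1% into the stretch of the path in which the bonds change, the electronic energy at B3LYP-D3(BJ)/def2-SVP in the gas phase stands at 18.9 kcal/mol above the minimum at the reactant end of the path; C9-N7 is 2.41 Å long (bond order 0.05).

The next question is where the top of the profile lies. In the calculation, the transition state lies at 65% of the stretch of the path in which the bonds change. The climb to that point is a barrier in electronic energy above the minimum at the reactant end of the path at B3LYP-D3(BJ)/def2-SVP in the gas phase that comes to 40.2 kcal/mol. A single-point energy on the same geometries yields a barrier in electronic energy above the minimum at the reactant end of the path at ωB97M-V/def2-TZVP//B3LYP-D3(BJ)/def2-SVP in the gas phase that comes to 41.3 kcal/mol. On the height, the blind forecast of 40.0 kcal/mol for the barrier in electronic energy above the minimum at the reactant end of the path at B3LYP-D3(BJ)/def2-SVP in the gas phase was 0.2 kcal/mol too low, which counts as a hit. As for the place of the saddle point, the blind forecast that the transition state would be late does not hold: judged by how far the bond changes have come, the transition state is central.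

How does the new bond stand beyond the top, at the product end of the stretch? There, 99% into the stretch of the path in which the bonds change, the electronic energy at B3LYP-D3(BJ)/def2-SVP in the gas phase stands at 32.7 kcal/mol above the minimum at the reactant end of the path; C9-N7 is 1.52 Å long (bond order 0.88).

What remains is the shape of the path. The blind forecast that the path would run in one stage holds: the path runs in one stage.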